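`[CH2:4]=[N+:3]=[N-:9].C[C:7](C)=[CH:1]C1CCCC1>>C[C:7]1(C)[N:9]=[N:3][CH2:4][C@H:1]1C1CCCC1`

`[CH2:4]=[N+:3]=[N-:9].COC(OC)[CH:1]=[C:7](C)C>>COC(OC)[C@@H:1]1[CH2:4][N:3]=[N:9][C:7]1(C)C`

As drawn, from left to right, either reaction is a 1,3-dipolar cycloaddition of a diazo compound to an alkene.

The single change between the two structures is the group on C1: a cyclopentyl group in the cyclopentyl member, a dimethoxymethyl group in the dimethoxymethyl member. The cyclopentyl group is a saturated ring of five carbon atoms. The dimethoxymethyl group is one carbon atom carrying a hydrogen and two methoxy groups. The rest of the drawing is common to both members. One partner is diazomethane, a chain of three atoms: the methylene carbon C4, the central N3 with a formal positive charge, and the terminal N9 with a formal negative charge. The other partner is an alkene whose double bond joins C1, which carries a hydrogen and the changed group, to C7, which carries two methyl groups. In both members two bonds form, C4-C1 and N9-C7, and none breaks outright; C1-C7 drops to a single bond, and C4-N3 drops to a single bond. The changed group stands directly on C1, a reacting atom that gains a bond. Each product is a ring of five atoms, C1, C4, N3, N9 and C7, with a double bond between N3 and N9, two methyl groups on C7, and the changed group on C1, a stereocentre as drawn.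

Every barrier below is an electronic energy at B3LYP-D3(BJ)/def2-SVP; gaps of 1.0 kcal/mol or less are left uncalled; each structure is the one optimised in the gas phase, with the solvent model added by a single-point calculation; both members' barriers are counted from the separated molecules. The cyclopentyl member's barrier stands at 15.2 kcal/mol and the dimethoxymethyl member's at 13.8 kcal/mol in the gas phase; the dimethoxymethyl member's is the lower by 1.4 kcal/mol. For the cyclopentyl member the barrier in a conductor-like polarizable continuum model of toluene is 15.9 kcal/mol, for the dimethoxymethyl member it is 14.3 kcal/mol; the gap is 1.6 kcal/mol, and the lower barrier is the dimethoxymethyl member's. Between the gas phase and the conductor-like model of toluene the two barriers move by +0.7 kcal/mol (the cyclopentyl member) and +0.5 kcal/mol (the dimethoxymethyl member); with its sign, as the dimethoxymethyl member's barrier less the cyclopentyl member's, the gap reads -1.4 kcal/mol and then -1.6 kcal/mol: a move of 0.2 kcal/mol. Among 143 counted pairs that 163 reactions of the class form, a single barrier moves by a median of 0.5 kcal/mol, the gap of a pair by a median of 0.3 kcal/mol, signs left aside; eight of ten gaps stay within 0.6 kcal/mol; where the gap is called in the gas phase, in 119 pairs, the order holds in the conductor-like model of toluene in 118, turns in none and is too close to call in 1; the class's count takes in this pair too. Turning to a further pair of the class, the gap in the gas phase carries over to the conductor-like model of toluene as it is, within 0.6 kcal/mol in eight cases of ten; the barriers themselves move somewhat further: 0.5 kcal/mol in the median against 0.3 kcal/mol, less than twice as far; how true the continuum model is lies outside these numbers. This pair's own move of the gap, 0.2 kcal/mol, lies within the 0.6 kcal/mol that covers eight cases of ten; and the order stands: the lower barrier is the dimethoxymethyl member's in the gas phase and in the conductor-like model of toluene.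

How often such an estimate holds was counted on some computed cases of the class; for further cases it may hold less often.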